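Let us begin with what the forecaster could see, and what it could not. It had the two drawn molecules, the product, the list of bonds that change, and the question. It had no number from any calculation. You are in the same position for a moment, so look at the drawing: `N[CH:4]=[O:9].N/[CH:1]=[CH:2]\N>>N[CH:4]1[O:9][CH:1](N)[CH:2]1N`. To fix names, partner A is `N/[CH:1]=[CH:2]\N`, which bears C1 and C2, and partner B is `N[CH:4]=[O:9]`, which bears C4 and O9. Each carbon of the alkene carries an amino group, and the carbonyl carbon carries one as well. Two new bonds are needed: C4-C2 forms, and O9-C1 forms. The result is a ring of four atoms, three carbons and one oxygen.

What did the forecaster make of this? The forecaster reasoned that a closure of four atoms with both bonds made evenly should be disfavoured by the orbitals. It therefore expected a single transition state with the two new bonds unequally developed. The forecaster thought the amino groups would make the alkene carbons nucleophilic, and it thought the carbonyl carbon would be the electrophilic site. It expected the carbon-carbon contact to be that of a partly made bond, while the oxygen-carbon contact should stay longer. Negative charge would drift onto the oxygen, and positive charge should be steadied by the amino group on the neighbouring alkene carbon. The forecaster reasoned that this steadying would ease the climb, but it expected the small ring and the disfavoured topology to keep the barrier up. On the position, the forecaster argued that one bond would be far along while the ring would still be open, so it guessed a central transition state.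

Now to the calculation. How does the path run? The calculation finds that the path runs in one stage, and along the path C4-C2 changes before O9-C1. At the saddle point the two contacts come out as 1.74 Å for C4-C2 and 2.26 Å for O9-C1 at the transition state. For scale, the finished ring has a C4-C2 distance of 1.56 Å at the product end of the path and an O9-C1 distance of 1.45 Å.

How far has each bond come? A word on definitions: the bond orders are of Wiberg's kind, in the IAO basis and the charges are IAO charges, at B3LYP-D3(BJ)/def2-SVP. By that count C4-C2 has covered 71% of the way to its product bond order at the transition state, whereas O9-C1 has covered 22% of the way to its product bond order. The calculation also gives a synchronicity of 0.48 at the transition state, and on average the two forming bonds stand at 46% of their change in bond order at the transition state.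

Where has the charge gone? The calculation finds that partner A has given up 0.43 e of charge at the transition state. On the oxygen you start with a charge of -0.48 e on O9 at the reactant end of the path and arrive at a charge of -0.68 e on O9 at the transition state. On the alkene carbon that waits for it, the calculation gives a charge of -0.07 e on C1 at the reactant end of the path and then a charge of 0.14 e on C1 at the transition state.

Only now do you need an energy, and with it a convention: unless something else is named, an energy here is an electronic energy at M06-2X/def2-TZVP on geometries from B3LYP-D3(BJ)/def2-SVP in the gas phase, and a barrier is counted from the separated molecules. How high is the climb? The calculation gives a barrier of 42.1 kcal/mol in electronic energy above the separated molecules at M06-2X/def2-TZVP//B3LYP-D3(BJ)/def2-SVP in the gas phase. You can also ask what the climb is made of, and the calculation says that the 15.2 kcal/mol of electronic energy to distort partner A, the 28.4 kcal/mol of electronic energy to distort partner B and the electronic interaction energy of -3.5 kcal/mol between them add up to the barrier of 40.1 kcal/mol in electronic energy above the separated molecules at B3LYP-D3(BJ)/def2-SVP in the gas phase.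

That leaves the guesses, one at a time. On the carbon-carbon contact: the blind forecast of 2.05 Å for C4-C2 at the transition state came out 0.31 Å too long. On the oxygen-carbon contact: the forecast of 2.45 Å for O9-C1 came out 0.19 Å too long. On the place of the saddle point along the path: the blind forecast that the transition state would be central holds: the transition state is central. On the height: the blind forecast of 38.0 kcal/mol for the barrier in electronic energy above the separated molecules at M06-2X/def2-TZVP//B3LYP-D3(BJ)/def2-SVP in the gas phase came out 4.1 kcal/mol too low.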